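Notes to self on the fork in this cycloaddition, starting from what is drawn. The three-atom partner is `[CH:8]#[N+:5][CH2-:3]`: a methylene end C3 that carries the formal negative charge, a central N5 with the formal positive charge, and a terminal carbon C8 with one hydrogen, drawn triply bonded to N5. The alkene partner is `C/[CH:2]=[CH:7]/[N+](=O)[O-]`: C2 bears the methyl group, C7 bears the nitro group, and the two substituents are drawn trans across C2-C7.

Both paths close a five-membered ring from the same two molecules. The fork is only about which end meets which end. On path 1 the new bonds are C8-C2 and C3-C7, giving `C[C@H:2]1[CH:8]=[N:5][CH2:3][C@@H:7]1[N+](=O)[O-]`, where the methylene carbon ends up next to the nitro-bearing carbon. On path 2 the new bonds are C8-C7 and C3-C2, giving `C[C@@H:2]1[CH2:3][N:5]=[CH:8][C@H:7]1[N+](=O)[O-]`, where the methylene carbon ends up next to the methyl-bearing carbon. In both products the alkene bond C2-C7 is drawn single, the C8-N5 triple bond has become a double bond, and the methyl and nitro groups sit on neighbouring ring carbons.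

What would one expect from the structures alone? The forecaster reasoned that C3 should be the nucleophilic end of the three-atom partner, and that C8 should be the end that closes the ring; this premise is probably mistaken, as the nucleophilic end of a simple nitrile ylide is usually the nitrile carbon, here C8. The forecaster thought that the alkene would accept electrons best at C2, the carbon remote from the nitro group, as in a conjugate addition. Charge would then collect on C7, where the nitro group should stabilise it. From its premise about C3, the forecaster argued that path 2 would pair the ends properly, while path 1 would send C3 to the poorer acceptor position. It also thought that the slim methylene end would tolerate the methyl group on C2 better than C8 would. The forecaster expected that path 2 would have the lower barrier, and that the gap would be moderate with both barriers low.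

Conventions before any energy: what follows is electronic energy at ωB97M-V/def2-TZVP on geometries from B3LYP-D3(BJ)/def2-SVP in the gas phase wherever nothing else is named, with each barrier counted from the separated molecules. On the ordering of the two barriers, the blind forecast that path 2 would have the lower barrier does not hold: the barrier in electronic energy above the separated molecules at ωB97M-V/def2-TZVP//B3LYP-D3(BJ)/def2-SVP in the gas phase on path 2, 3.0 kcal/mol, is higher than that on path 1, 0.6 kcal/mol. For the size of the difference, the blind forecast of 3.5 kcal/mol for the gap by which path 2 would lie below the other, both barriers taken in electronic energy above the separated molecules at ωB97M-V/def2-TZVP//B3LYP-D3(BJ)/def2-SVP in the gas phase, came out 5.9 kcal/mol too large.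

Stated as the calculation has it, the barrier in electronic energy above the separated molecules at ωB97M-V/def2-TZVP//B3LYP-D3(BJ)/def2-SVP in the gas phase of path 1 lies 2.4 kcal/mol below that of path 2. The geometry level has its own pair of values: the barrier in electronic energy above the separated molecules at B3LYP-D3(BJ)/def2-SVP in the gas phase on path 1, -2.4 kcal/mol, is lower than that on path 2, 0.1 kcal/mol. The product sides come next: the reaction energy in electronic energy between the separate, relaxed molecules of the two sides at ωB97M-V/def2-TZVP//B3LYP-D3(BJ)/def2-SVP in the gas phase on path 2, -74.4 kcal/mol, is higher than that on path 1, -75.8 kcal/mol.

Now to what the two saddle points look like. One more convention: bond orders are Wiberg bond orders in the IAO basis and charges are IAO charges, at B3LYP-D3(BJ)/def2-SVP. As for position along the path, the transition state is early in both paths. A good deal is shared: the two paths are about the same in the mean share of their change in bond order that the two forming bonds have made, the charge on C8 and the charge on C3, all at the transition state.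

What differs between them? One item is how evenly the bond changes go, and the synchronicity at the transition state of path 2, 0.82, is larger than that at the transition state of path 1, 0.65. The other item is the charge on the two alkene carbons. Path 1 shows -0.08 e on C2 at the transition state of path 1 and -0.18 e on C7. Path 2 shows -0.13 e on C7 at the transition state of path 2 and -0.12 e on C2. I leave the question of which new bond is further along on either path open.

Bottom line for the file card: path 1 is favoured over path 2, of the paths computed.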